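Which bonds change in this step, and between which atoms?

Read the drawing first, `O=[C:5]([N:8]=[N+:1]=[N-:6])[C:4]1(c2c(F)c(F)c(F)c(F)c2F)CCC1>>[N:6]#[N:1].O=[C:5]=[N:8][C:4]1(c2c(F)c(F)c(F)c(F)c2F)CCC1`, and begin at C4: this carbon bears a phenyl ring with five fluorine atoms, two methylene groups and the carbonyl carbon C5. C5 carries a doubly bonded oxygen, and its third neighbour is N8, the inner end of an azide chain that runs N8, N1, N6, with a formal positive charge on N1 and a formal negative charge on N6.

As drawn, from left to right, this step is a Curtius rearrangement.

On the left of the arrow stands one molecule, a carbonyl azide. Its saturated ring counts four carbon atoms. On the right stand two molecules. One is dinitrogen, built from N6 and N1. The other is an isocyanate, and it holds all the remaining atoms of the reactant.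

One bond is new on the product side: C4-N8 forms. It is a single bond, and it joins the ring carbon bearing the fluorinated phenyl group directly to nitrogen. Two bonds are gone: C4-C5 breaks, and N8-N1 breaks. Between the atoms that stay bonded, C5-N8 rises to a double bond, and N1-N6 rises to a triple bond. In the isocyanate, C5 has just two neighbours, the oxygen and N8, with a double bond to each. N8 is bonded to C5 and C4. Neither N1 nor N6 carries a formal charge in dinitrogen.

A reaction energy is the difference between the separate, relaxed molecules of the two sides; electronic energies in the gas phase are used throughout; one set of geometries, optimised at B3LYP-D3(BJ)/def2-SVP, serves both levels. At B3LYP-D3(BJ)/def2-SVP this step's reaction energy is -43.3 kcal/mol; at ωB97M-V/def2-TZVP it is -52.8 kcal/mol: the reaction energy shifts by -9.5 kcal/mol. Over 224 counted steps of this class, the shift has its median at -9.1 kcal/mol; -9.6 kcal/mol to -8.6 kcal/mol holds eight of ten; this step, one of those counted, lies inside that span. For a further step in this class, the reaction energy at ωB97M-V/def2-TZVP is estimated as the one at B3LYP-D3(BJ)/def2-SVP less 9.1 kcal/mol, allowing 0.5 kcal/mol, as far as that span reaches from the median; that margin is on the change of level alone. Worked on this step, -43.3 kcal/mol less 9.1 kcal/mol makes -52.4 kcal/mol; at ωB97M-V/def2-TZVP the calculation gives -52.8 kcal/mol, 0.4 kcal/mol away, inside the margin.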